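Two imines meet one diene here, and the drawn structures locate the single change. The diene is `FC(F)(F)[C:2]([CH:3]=[CH2:8])=[CH2:7]`, with the trifluoromethyl group on C2, the carbon that also bears the methylene end C7 and is joined to C3. In the 1,3-dioxolan-2-yl member the imine is `C/[N:6]=[CH:1]/C1OCCO1`, with that ring on the imine carbon C1 and a methyl group on N6. In the ethyl member the imine is `CC/[CH:1]=[N:6]/C`, with an ethyl group on C1 and the same methyl group on N6. The reaction as drawn for the 1,3-dioxolan-2-yl member is `FC(F)(F)[C:2]([CH:3]=[CH2:8])=[CH2:7].C/[N:6]=[CH:1]/C1OCCO1>>C[N:6]1[CH2:7][C:2](C(F)(F)F)=[CH:3][CH2:8][C@H:1]1C1OCCO1`. Two bonds form, C8-C1 and C7-N6, and the product holds a six-membered ring of N6, C7, C2, C3, C8 and C1. In the drawing C3-C2 rises to a double bond, C8-C3 drops to a single bond, C2-C7 drops to a single bond and C1-N6 drops to a single bond. The varied group sits directly on C1, an atom that gains a bond, and everything else is common to both members.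

From the structures one would expect the imine to be the electron-accepting partner, and the diene would supply the electrons. The forecaster reasoned that the two oxygens of the 1,3-dioxolan-2-yl group would pull electron density away from C1 and make the imine a better acceptor. The ethyl group should be a mild donor that leaves C1 less electrophilic. The forecaster expected the 1,3-dioxolan-2-yl member to have the lower of the two barriers, and it guessed a figure for the gap.

Unless something else is named, barriers are counted from the separated molecules and given in electronic energy, in the gas phase, at ωB97M-V/def2-TZVP//B3LYP-D3(BJ)/def2-SVP. The blind forecast that the 1,3-dioxolan-2-yl member would have the lower barrier holds: the barrier in electronic energy above the separated molecules at ωB97M-V/def2-TZVP//B3LYP-D3(BJ)/def2-SVP in the gas phase for the 1,3-dioxolan-2-yl member, 17.0 kcal/mol, is lower than that for the ethyl member, 18.8 kcal/mol. On the size of the gap, the blind forecast of 1.5 kcal/mol for the gap by which the 1,3-dioxolan-2-yl member would lie below the other, both barriers taken in electronic energy above the separated molecules at ωB97M-V/def2-TZVP//B3LYP-D3(BJ)/def2-SVP in the gas phase, came out 0.3 kcal/mol too small, which counts as a hit. In the calculation, the barrier in electronic energy above the separated molecules at ωB97M-V/def2-TZVP//B3LYP-D3(BJ)/def2-SVP in the gas phase of the ethyl member lies 1.8 kcal/mol above that of the 1,3-dioxolan-2-yl member.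

Both transition states are exo, and in each the reacting atoms form a ring of six atoms. The bond orders are of Wiberg's kind, in the IAO basis, at B3LYP-D3(BJ)/def2-SVP. The changed group sits on C1. The bond to ask about next is C8-C1. C8-C1 at the transition state of the 1,3-dioxolan-2-yl member, 2.41 Å, is shorter than that bond at the transition state of the ethyl member, 2.74 Å. Then comes the bond at the nitrogen, where C7-N6 at the transition state of the ethyl member, 1.85 Å, is shorter than that bond at the transition state of the 1,3-dioxolan-2-yl member, 1.96 Å. At the transition state of the ethyl member, C8-C1 is less advanced than C7-N6. On the progress of the two bonds, the mean share of their change in bond order that the two forming bonds have made at the transition state of the 1,3-dioxolan-2-yl member, 37%, and that at the transition state of the ethyl member, 34%, are about the same. On how evenly they change, the synchronicity at the transition state of the ethyl member, 0.47, is smaller than that at the transition state of the 1,3-dioxolan-2-yl member, 0.74. The transition state is early in both members. At the end of the step, the reaction energy in electronic energy between the separate, relaxed molecules of the two sides at ωB97M-V/def2-TZVP//B3LYP-D3(BJ)/def2-SVP in the gas phase for the 1,3-dioxolan-2-yl member, -39.1 kcal/mol, is lower than that for the ethyl member, -35.7 kcal/mol.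

Does the C7-N6 distance at the transition state go along with the barrier here?

In this pair the lower barrier in electronic energy above the separated molecules at ωB97M-V/def2-TZVP//B3LYP-D3(BJ)/def2-SVP in the gas phase goes with the longer C7-N6 distance at the transition state.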